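Student: How does ethanol pass two hydrogens to this imine, and what does the path look like?

Tutor: Begin with the drawing, `C[CH2:9][OH:4].Fc1cccc([N:2]=[CH2:5])c1>>C[CH:9]=[O:4].Fc1cccc([NH:2][CH3:5])c1`. In `C[CH2:9][OH:4]` the carbon C9 carries a methyl group, the oxygen O4 and the hydrogen H9, and O4 carries H4. In `Fc1cccc([N:2]=[CH2:5])c1` N2 is double-bonded to the methylene end C5 and also carries a benzene ring with a fluorine meta to the nitrogen. Two bonds form, H9-C5 and H4-N2, and two break, H9-C9 and O4-H4. C9-O4 rises to a double bond and C5-N2 drops to a single bond.

The step drawn here, read from left to right, is an uncatalysed transfer of two hydrogens from an alcohol to an imine.

Here is what a forecaster expected from the structures alone. The forecaster reasoned that H4 would go to N2 as a proton and that H9 would go to C5 as a hydride. It reasoned that the basic nitrogen and the acidic hydroxyl hydrogen should make the proton move first. The forecaster expected the hydride to lag behind the proton, so it pictured two stages through the one saddle. The forecaster thought a hydride passing between two carbons in the gas phase would be costly. It reasoned that H9 would pass between two carbons of comparable affinity. The forecaster concluded that H9-C9 and H9-C5 should change together and that the transition state should sit near the middle of the path.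

Now to the calculation, walking from the reactant end toward the product end. Energies are given in electronic energy at B3LYP-D3(BJ)/def2-SVP in the gas phase and a barrier is counted from the complex of the two partners, unless something else is named. By bond order is meant the Wiberg bond order in the IAO basis, by charge the IAO charge.

Follow H9 and H4 along the path: the point at 50% of the stretch of the path in which the bonds change has an electronic energy at B3LYP-D3(BJ)/def2-SVP in the gas phase of 27.3 kcal/mol above the complex of the two partners, with 1.53 Å for H9-C5 (bond order 0.31), 1.22 Å for H4-N2 (0.49), 1.25 Å for H9-C9 (0.62), 1.25 Å for O4-H4 (0.40).

Where does the transition state lie? 53% of the stretch of the path in which the bonds change lies before the transition state. The blind forecast that the transition state would be central holds: early or late is judged here by the bond orders: on average the four forming and breaking bonds have come 48% of their way at the transition state (early under 40%, late over 60%), which makes it central; the place on the way, in per cent of the stretch, is a second measure.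

How high is the transition state? The calculation gives a barrier of 33.7 kcal/mol at ωB97M-V/def2-TZVP//B3LYP-D3(BJ)/def2-SVP in the gas phase, in electronic energy, above the complex of the two partners. The path's own figure is a barrier of 27.5 kcal/mol at B3LYP-D3(BJ)/def2-SVP in the gas phase, in electronic energy, above the complex of the two partners. The blind forecast of 33.0 kcal/mol for the barrier in electronic energy above the complex of the two partners at B3LYP-D3(BJ)/def2-SVP in the gas phase came out 5.5 kcal/mol too high.

Do the bonds change together or one after the other? The blind forecast that the path would run in two stages does not hold: along the path the bonds change in one stage.

Look now at the two bonds of H9, namely H9-C9 and H9-C5. H9-C9 and H9-C5 are about equally far along at the transition state. H9-C9 has made half of its change by 58% of the stretch of the path in which the bonds change, and H9-C5 has made half of its change by 59% of that stretch. The blind forecast that the two bonds would change together along the path is left without a verdict here.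

Turn to H9-C5 and H4-N2 once more: the point at 96% of the stretch of the path in which the bonds change has an electronic energy at B3LYP-D3(BJ)/def2-SVP in the gas phase of 4.0 kcal/mol above the complex of the two partners, with 1.11 Å for H9-C5 (bond order 0.87), 1.02 Å for H4-N2 (0.82), 1.85 Å for H9-C9 (0.07), 1.69 Å for O4-H4 (0.07).

The point at 96% of that stretch is not the path's end: its energy stands 17.4 kcal/mol above the minimum at the product end of the path.

The step has a -13.4 kcal/mol reaction energy at B3LYP-D3(BJ)/def2-SVP in the gas phase, in electronic energy, between the minima at the two ends of the path.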